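Student: What happens along the path when this azide meets this alkene?

Tutor: Let us begin with the drawing: `C[N:9]=[N+:6]=[N-:4].CC(=O)N(C)[C:8](C)=[CH2:5]>>CC(=O)N(C)[C@@:8]1(C)[N:9](C)[N:6]=[N:4][CH2:5]1`. Take the azide on its own, `C[N:9]=[N+:6]=[N-:4]`. A methyl group sits on N9, at one end of a chain of three nitrogens. N6, in the middle, bears the formal positive charge, and N4, at the other end, bears the formal negative charge and carries no substituent. Now the alkene, `CC(=O)N(C)[C:8](C)=[CH2:5]`. Its double bond joins C8 and C5. C5 is a methylene end with two hydrogens and no other group. C8 bears a methyl group and a nitrogen, and that nitrogen in turn carries a methyl group of its own and an acetyl group. The two ends of the double bond therefore differ as drawn.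

Compare this with the right-hand side, `CC(=O)N(C)[C@@:8]1(C)[N:9](C)[N:6]=[N:4][CH2:5]1`. Two bonds form, N9-C8 and N4-C5, and a ring of five atoms closes: C8, N9, N6, N4 and C5. N9-N6 drops to a single bond, and C8-C5 drops to a single bond. The methyl group stays on N9, and C8 keeps its methyl group and its nitrogen substituent as a ring carbon. The step drawn here, read from left to right, is a 1,3-dipolar cycloaddition of an azide to an alkene.

The drawing stops there, and for heights and distances we turn to the calculation. For all that comes, unless something else is named, barriers are counted from the complex of the two partners and given in electronic energy, in the gas phase, at B3LYP-D3(BJ)/def2-SVP. Also, bond orders are Wiberg bond orders in the IAO basis.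

Keep your eye on two pairs of atoms, N9 with C8 and N4 with C5, the atoms of the two new bonds. At 3% of the stretch of the path in which the bonds change, the electronic energy at B3LYP-D3(BJ)/def2-SVP in the gas phase is 16.1 kcal/mol above the complex of the two partners, with N9-C8 at 2.56 Å (bond order 0.05), N4-C5 at 2.54 Å (0.07).

Where does the transition state lie? The transition state lies at 39% of the stretch of the path in which the bonds change. The climb to that point comes out as a 24.7 kcal/mol barrier at B3LYP-D3(BJ)/def2-SVP in the gas phase, in electronic energy, above the complex of the two partners. Beside it stands a 29.1 kcal/mol barrier at ωB97M-V/def2-TZVP//B3LYP-D3(BJ)/def2-SVP in the gas phase, in electronic energy, above the complex of the two partners.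

Which of the two new bonds has come further at that point? At the transition state, N4-C5 is further along than N9-C8. And do N9-C8 and N4-C5 change together or one after the other? Along the path N4-C5 changes before N9-C8. In numbers, N4-C5 has made half of its change by 43% of the stretch of the path in which the bonds change, while N9-C8 has made half of its change by 63% of that stretch. The path has a single stage.

Now turn once more to the pairs N4 with C5 and N9 with C8, on the descent from the summit. At 74% of the stretch of the path in which the bonds change, the electronic energy at B3LYP-D3(BJ)/def2-SVP in the gas phase is 10.5 kcal/mol above the complex of the two partners, with N9-C8 at 1.97 Å (bond order 0.57), N4-C5 at 1.57 Å (0.91). From the point at 74% of that stretch the energy has 26.6 kcal/mol yet to fall to the minimum at the product end of the path. The step has a reaction energy of -16.1 kcal/mol at B3LYP-D3(BJ)/def2-SVP in the gas phase, in electronic energy, between the minima at the two ends of the path.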